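What happens when these two molecules meet, as drawn in `Clc1ccc([C:8]#[N+:4][S-:9])cc1.CS[CH:2]=[CH2:5]>>CS[C@@H:2]1[C:8](c2ccc(Cl)cc2)=[N:4][S:9][CH2:5]1`, and how high is the barrier on the way to the ring?

On seeing the aryl molecule, the forecaster thought of a fleeting, high-energy dipole with a small frontier gap. As drawn, from left to right, this step is a 1,3-dipolar cycloaddition of a nitrile sulfide to an alkene. Let us take the drawing slowly, since everything else is built on it. Partner A is `[S-:9][N+:4]#[C:8]c1ccc(Cl)cc1`, which bears N4, C8 and S9, and partner B is `[CH2:5]=[CH:2]SC`, which bears C2 and C5. In partner A an aryl ring bearing a chlorine atom carries C8, C8 is triple-bonded to N4, and N4 is joined to S9; the drawing puts a positive charge on N4 and a negative charge on S9. In partner B a methylthio group stands on C2, and C2 is double-bonded to the methylene end C5. Two new bonds form: C8-C2 and S9-C5. C2-C5 drops to a single bond. C8-N4 is drawn as a double bond on the product side. The product as drawn holds a five-membered ring with one sulfur atom and one nitrogen atom in it.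

Next comes the barrier. The forecaster reasoned that such a dipole should react with ease. The methylthio group was thought to raise the highest occupied orbital of the alkene and to shorten the gap further. The forecaster judged C5 to be the more nucleophilic alkene carbon. Bonding C5 to sulfur would then be the less matched pairing, and the barrier would stand somewhat above that of the other orientation.

What about the two forming bonds? The forecaster reasoned that C8-C2 should enjoy the better orbital overlap and should be the stiffer, shorter bond. It thought that S9-C5 should be long and soft, with the diffuse orbitals of sulfur reaching out from a distance. The forecaster judged that the step should be strongly exothermic, since two new bonds would form from a high-energy dipole. It concluded that the transition state should come early, with both forming bonds long and with the alkene and the nitrile still largely intact.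

Now turn to the computed path, with one convention to settle beforehand: what follows is electronic energy with zero-point energy at ωB97M-V/def2-TZVP on geometries from B3LYP-D3(BJ)/def2-SVP in the gas phase wherever nothing else is named, with each barrier counted from the separated molecules. Between the separated partners and the ring, the path has a single stage. The climb to the saddle point comes out as an 11.6 kcal/mol barrier in electronic energy with zero-point energy above the separated molecules at ωB97M-V/def2-TZVP//B3LYP-D3(BJ)/def2-SVP in the gas phase. The blind forecast of 10.0 kcal/mol for the barrier in electronic energy with zero-point energy above the separated molecules at ωB97M-V/def2-TZVP//B3LYP-D3(BJ)/def2-SVP in the gas phase came out 1.6 kcal/mol too low, which counts as a hit. For the whole step, the calculation arrives at a reaction energy in electronic energy with zero-point energy between the separate, relaxed molecules of the two sides at ωB97M-V/def2-TZVP//B3LYP-D3(BJ)/def2-SVP in the gas phase that comes to -47.7 kcal/mol.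

Let us look at the geometry bond by bond. The optimised transition state has C8-C2 at 2.28 Å at the transition state. The forecast of 2.25 Å for C8-C2 came out 0.03 Å too short, which counts as a hit. For scale, the finished ring has C8-C2 at 1.53 Å at the product end of the path. Across the ring from that bond, the transition state has S9-C5 at 2.65 Å at the transition state. The forecast of 2.55 Å for S9-C5 came out 0.10 Å too short, which counts as a hit. The product in turn carries S9-C5 at 1.85 Å at the product end of the path.

Lengths alone leave open how far each bond has come, so we need one more measure. By bond order is meant the Wiberg bond order in the IAO basis, by charge the IAO charge, at B3LYP-D3(BJ)/def2-SVP. The bond order of C8-C2 at the transition state, 0.28, and that of S9-C5, 0.30, are about the same. Among the old bonds, the same structure has a bond order of 2.12 for C8-N4 at the transition state and a bond order of 1.63 for C2-C5. Set against both ends of the path, C8-C2 has made 29% of its change in bond order, and S9-C5 has made 30% of its change in bond order. The two forming bonds have made 29% of their change in bond order on average, and at the transition state, S9-C5 and C8-C2 are about equally far along. The blind forecast that the transition state would be early holds: the saddle point is early.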